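`Cc1c[c:1]([Br:2])ccc1OCc1nn2c(=O)c(C(C)(C)C)nnc2s1.[Cu:4]<-1([N:3]2C(CCC2)=O)<-[n]2ccccc2-c2cccc[n]21`

We begin at the metal and read the groups next to Cu4 off the board: `Cc1c[c:1]([Br:2])ccc1OCc1nn2c(=O)c(C(C)(C)C)nnc2s1.[Cu:4]<-1([N:3]2C(CCC2)=O)<-[n]2ccccc2-c2cccc[n]21>>[Cu:4]<-1([Br:2])([N:3]2C(=O)CCC2)(<-[n]2ccccc2-c2[n]1cccc2)[c:1]1ccc(OCc2sc3nnc(C(C)(C)C)c(=O)n3n2)c(C)c1`. At the start Cu4 holds bipyridine and a deprotonated pyrrolidinone. Arrows in the drawing mark ligands that give both electrons of the bond. Behind structures and energies stands the neural network potential OrbMol v2. The other partner is an aryl bromide: its benzene ring carries Br2 on C1, a methyl group, and an ether that ends in a fused heterocycle with a tert-butyl group. At the start the two drawn molecules form a single complex, and the aryl halide is not yet bound to Cu4 at the start, and its approach is part of the climb. What happens here is the cleavage of an aryl-halogen bond at a neutral copper complex, an oxidative addition. As the drawing has it, Cu4-C1 and Cu4-Br2 form while C1-Br2 breaks. This is a single step of the cycle, from a complex taken as formed. On the right of the drawing the pyrrolidinone ring still sits on Cu4 through N3, and the bipyridine still sits on Cu4 through both of its ring nitrogens. The complex was treated as a singlet throughout.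

The drawing leaves questions for us. How far does C1-Br2 stretch on the way over the top? Has Cu4 already reached C1 and Br2 at the saddle? How does the angle between those new bonds open up at Cu4? Where does N3 go as C1 arrives? How tall is the climb, and what holds the end against a return?

We take the breaking bond first. At the start C1-Br2 is 1.90 Å, at the transition state 2.33 Å, at the end 2.85 Å. Now the new bonds at the metal. Cu4-C1 moves from 1.99 Å in the transition state to 1.90 Å at the end. Cu4-Br2 is 2.33 Å at the saddle point and 2.30 Å at the end. We turn to the angles at Cu4. At the saddle point the angle C1-Cu4-Br2 is 65°, at the end 85°. At the saddle point the angle N3-Cu4-C1 is 100°, at the end 89°. Then we check the bond to the lactam nitrogen. At the transition state Cu4-N3 is 1.99 Å, at the end 1.92 Å.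

Now the energies. OrbMol v2 was fitted to ωB97M-V/def2-TZVPD, and a small network trained at this level on similar steps corrected its electronic energies. The electronic energies hold no zero-point energy. Gas-phase electronic energy is meant, measured from the starting minimum, unless said otherwise. We read a climb of 28.3 kcal/mol in electronic energy to the saddle point on the board. Only one starting conformer and arrangement of the partners was followed. The end lies 25.9 kcal/mol above the start in electronic energy. We also write down a barrier of 2.4 kcal/mol in electronic energy for the way back. One barrier of the step, forward or back, is near the method's error. Next to these we put 27.3 kcal/mol as the free energy of activation at 298 K and one atmosphere (low modes after Grimme). In free energy at 298 K, end minus start is 24.9 kcal/mol. The thermal terms come from the potential without the correction. One nitrogen of the chelating ligand is held only loosely by copper once this step has ended.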